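`FC(F)(F)/[CH:2]=[CH:10]/[CH:9]=[CH:6]\[CH:3]=[CH:4]/[CH:11]=[CH2:8]`

The one bond that has to be made is C8-C2 in `FC(F)(F)/[CH:2]=[CH:10]/[CH:9]=[CH:6]\[CH:3]=[CH:4]/[CH:11]=[CH2:8]>>FC(F)(F)[C@@H:2]1[CH2:8]\[CH:11]=[CH:4]/[CH:3]=[CH:6]\[CH:9]=[CH:10]/1`. No bond breaks, and the remaining changes are a shift of the double bonds along the chain. C8-C11, C4-C3, C6-C9 and C10-C2 each drop to a single bond, while C11-C4, C3-C6 and C9-C10 each rise to a double bond. C2 carries the trifluoromethyl group and C8 is a methylene end. The open chain has four double bonds in a row, and the product is a ring of eight carbon atoms with three double bonds.

As drawn, from left to right, this step is an 8 pi electrocyclic ring closure of an octatetraene. The barrier is counted from the lowest conformer of the tetraene; the reactant end of the computed path is a coiled form of the chain that lies above that conformer, so a height counted from that end is smaller and is not the barrier of the reaction.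

How high is the barrier of this closure? One saddle point can be quoted as several numbers. To begin with, the level is ωB97M-V/def2-TZVP//B3LYP-D3(BJ)/def2-SVP in the gas phase, the energies are given in electronic energy and a barrier is counted from the reactant at its lowest located minimum, unless something else is named. On that footing, the closure has a barrier of 15.8 kcal/mol at ωB97M-V/def2-TZVP//B3LYP-D3(BJ)/def2-SVP in the gas phase, in electronic energy, above the reactant at its lowest located minimum.

What does the zero-point energy do to that figure? The calculation arrives at a barrier of 16.3 kcal/mol at ωB97M-V/def2-TZVP//B3LYP-D3(BJ)/def2-SVP in the gas phase, in electronic energy with zero-point energy, above the reactant at its lowest located minimum.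

Where does the enthalpy place the saddle point? The step carries a barrier of 15.3 kcal/mol at ωB97M-V/def2-TZVP//B3LYP-D3(BJ)/def2-SVP in the gas phase, in enthalpy, above the reactant at its lowest located minimum.

And the free energy? Treating every vibration as harmonic, the closure comes out with a barrier of 18.4 kcal/mol at ωB97M-V/def2-TZVP//B3LYP-D3(BJ)/def2-SVP in the gas phase, in free energy (harmonic, 1 atm), above the reactant at its lowest located minimum.

Does the handling of the soft vibrations matter? The treatment of low modes after Grimme gives each vibration an entropy between that of a harmonic oscillator and that of a free rotor, closer to the rotor the softer the vibration, while zero-point energy and enthalpy stay harmonic. With it, the closure has a barrier of 17.8 kcal/mol at ωB97M-V/def2-TZVP//B3LYP-D3(BJ)/def2-SVP in the gas phase, in free energy (low modes after Grimme, 1 atm), above the reactant at its lowest located minimum.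

What remains is the standard state. The harmonic treatment then stands at a barrier of 18.4 kcal/mol at ωB97M-V/def2-TZVP//B3LYP-D3(BJ)/def2-SVP in the gas phase, in free energy (harmonic, 1 M), above the reactant at its lowest located minimum. The low-mode treatment stands at a barrier of 17.8 kcal/mol at ωB97M-V/def2-TZVP//B3LYP-D3(BJ)/def2-SVP in the gas phase, in free energy (low modes after Grimme, 1 M), above the reactant at its lowest located minimum.

From where is all of this counted? Each figure so far starts from one zero, and the path offers a second starting point at its own reactant end. From there, the saddle point carries a barrier of 5.2 kcal/mol at ωB97M-V/def2-TZVP//B3LYP-D3(BJ)/def2-SVP in the gas phase, in electronic energy, above the minimum at the reactant end of the path.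

Where does the step lead, once C8-C2 has closed the ring?

The closure has a reaction energy of -26.5 kcal/mol at ωB97M-V/def2-TZVP//B3LYP-D3(BJ)/def2-SVP in the gas phase, in electronic energy, between the minima at the two ends of the path.

The closure shows a reaction energy of -22.4 kcal/mol at B3LYP-D3(BJ)/def2-SVP in the gas phase, in electronic energy, between the minima at the two ends of the path.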